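`C1CC([C@@H:7]([F:6])[CH2:8][SiH3:3])C1`

Here are the bonds to make and break, Si3-F6, Si3-C8 and C7-F6, in the reaction as drawn: `C1CC([C@@H:7]([F:6])[CH2:8][SiH3:3])C1>>[F:6][SiH3:3].C1CC([CH:7]=[CH2:8])C1`. The step drawn here, read from left to right, is a four-centre beta-elimination of a 2-substituted ethylsilane. What are you looking at in the reactant? A cyclobutane ring, and on one of its four carbons sits C7, a stereocentre bearing F6 and one hydrogen. C7 is joined to the methylene carbon C8, and C8 carries the silyl group, whose Si3 bears three hydrogens. Which way does each bond go? Si3-F6 forms, Si3-C8 breaks and C7-F6 breaks. What comes out? You get two molecules: fluorosilane, where Si3 now bears F6 beside its three hydrogens, and vinylcyclobutane, where C8-C7 rises to a double bond. Gas phase, electronic energies, barriers from the reactant at its lowest located minimum; the geometries come from B3LYP-D3(BJ)/def2-SVP. Between B3LYP-D3(BJ)/def2-SVP and B3LYP-D3(BJ)/def2-TZVP this step's barrier moves by -5.2 kcal/mol: from 33.5 kcal/mol to 28.3 kcal/mol. Over 114 steps of the class, computed alike, that change has a median of -2.5 kcal/mol; its middle eight tenths run from -4.6 kcal/mol to -1.9 kcal/mol: this step lies under the lower end of that span. For a next step of this class computed alike, add the class's median to its barrier at B3LYP-D3(BJ)/def2-SVP and allow 2.1 kcal/mol either way for the barrier at B3LYP-D3(BJ)/def2-TZVP: it held in eight of ten or more of these steps. This step's own barriers, 33.5 kcal/mol at B3LYP-D3(BJ)/def2-SVP and 28.3 kcal/mol at B3LYP-D3(BJ)/def2-TZVP, differ by 5.2 kcal/mol; adding the median gives 31.0 kcal/mol and leaves 2.7 kcal/mol: outside the allowance. This step is itself among the 114 steps counted.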